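`C[N+:8](=[CH2:10])[CH-:9]/[C:3](C)=[C:1](/c1cccnc1)[CH3:6]`

The bonds to settle are H6-C6 and H6-C10, in the step `C[N+:8](=[CH2:10])[CH-:9]/[C:3](C)=[C:1](/c1cccnc1)[CH3:6]>>C[N:8]([CH3:10])/[CH:9]=[C:3](/C)[C:1](c1cccnc1)=[CH2:6]`. H6-C6 breaks and H6-C10 forms. The step drawn here, read from left to right, is a [1,6] shift of hydrogen from a methyl group, cis to the dipole on the far carbon of the vinyl group, to the methylene end of a vinyl azomethine ylide, giving an N-methyl-1-aminodiene.

What else has to change in the drawing? On the left, C6 is a methyl carbon on C1, and C1 also bears the pyridine ring and is double-bonded to C3. C3 carries a methyl group and joins C9, which holds the formal negative charge beside the positive N8. N8 bears a methyl group and is double-bonded to C10. On the right, C6-C1 rises to a double bond, C1-C3 drops to a single bond, C3-C9 rises to a double bond and N8-C10 drops to a single bond. C10 has become a methyl carbon. The hydrogen therefore travels from one end of the chain C6, C1, C3, C9, N8, C10 to the other.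

Does the path pass through an intermediate on the way? The path runs in one stage.

Where does the hydrogen stand at the saddle point? The path begins with an H6-C6 distance of 1.12 Å at the reactant end of the path and ends with an H6-C10 distance of 1.11 Å at the product end of the path. The optimised structure of the saddle point has lengths of 1.50 Å for H6-C10 and 1.28 Å for H6-C6 at the transition state. The motion across it comes with a single imaginary frequency of 914i cm-1.

How far has each of the two bonds come? Bond orders are Wiberg bond orders in the IAO basis and charges are IAO charges, at B3LYP-D3(BJ)/def2-SVP. H6-C10 has covered 34% of the way to its product bond order at the transition state, and H6-C6 has covered 36% of the way to its product bond order. At the transition state, H6-C6 and H6-C10 are about equally far along, with a synchronicity of 0.98 at the transition state. The transition state is early.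

And the chain between the two ends? Along it the saddle point has a bond order of 1.26 for C6-C1 at the transition state and a bond order of 1.41 for C3-C9. For two other chain bonds it has a bond order of 1.37 for C1-C3 and a bond order of 1.23 for N8-C10.

What charge does the hydrogen carry as it moves? In the calculation H6 has a charge of 0.13 e on H6 at the reactant end of the path and a charge of 0.13 e on H6 at the transition state. The receiving carbon has a charge of -0.32 e on C10 at the reactant end of the path and a charge of -0.29 e on C10 at the transition state.

How high is the saddle point, and where does the step end? For the energies, the level is ωB97M-V/def2-TZVP//B3LYP-D3(BJ)/def2-SVP in the gas phase, the energies are given in electronic energy and a barrier is counted from the reactant at its lowest located minimum, unless something else is named. The calculation gives a barrier of 6.1 kcal/mol at ωB97M-V/def2-TZVP//B3LYP-D3(BJ)/def2-SVP in the gas phase, in electronic energy, above the reactant at its lowest located minimum. The computed profile ends with a -26.2 kcal/mol reaction energy at ωB97M-V/def2-TZVP//B3LYP-D3(BJ)/def2-SVP in the gas phase, in electronic energy, between the reactant and the product, each at its lowest located minimum.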